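Two bonds have to be made in `C[N:6]=[N+:1]=[N-:9].CC[N:4]=[C:8]=S>>CC[n:4]1[n:6](C)[n:1][n:9][c:8]1=S`: N6-N4 and N9-C8. No bond breaks outright. N4-C8 and N6-N1 each drop to a single bond. The labels say who is who: N6 carries the methyl group, N1 stands between N6 and N9, N4 carries the ethyl group, and C8 carries the sulfur. The drawn product is a five-membered ring of N4, N6, N1, N9 and C8, and the carbon-sulfur bond at C8 is drawn double on both sides.

As drawn, from left to right, this step is a 1,3-dipolar cycloaddition of an organic azide to an isothiocyanate. This way round at the carbon-nitrogen double bond is one of several ways in which these two partners could add: at either double bond of the isothiocyanate group, and either way round at each; calculation alone does not settle which way such partners take in an experiment.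

What has to be known about the path drawn here? How high does its saddle point stand above the two separate molecules, where does the product lie against them, and how far does each of these numbers depend on the level of theory? A number means little until its level is named. The saddle point and the minima on both sides were optimised at B3LYP-D3(BJ)/def2-SVP, and every other level in this account is a single point on those geometries. Here the level is B3LYP-D3(BJ)/def2-SVP in the gas phase, energies are told in electronic energy and a barrier is measured from the separated molecules, save where something else is named.

How high, then, is the saddle point? The geometry's own level brings a barrier that comes to 38.1 kcal/mol in electronic energy above the separated molecules at B3LYP-D3(BJ)/def2-SVP in the gas phase. That number belongs to one level, and a sceptic asks for another. A single point with the dispersion term left off carries a barrier that comes to 44.7 kcal/mol in electronic energy above the separated molecules at B3LYP/def2-SVP//B3LYP-D3(BJ)/def2-SVP in the gas phase. A single point with another functional and another basis set, the last of the three levels, carries a barrier that comes to 40.1 kcal/mol in electronic energy above the separated molecules at M06-2X/6-31G(d)//B3LYP-D3(BJ)/def2-SVP in the gas phase.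

Now the two sides of the step: where does the product lie against the starting pair? The geometry's own level has a reaction energy of -9.6 kcal/mol in electronic energy between the separate, relaxed molecules of the two sides at B3LYP-D3(BJ)/def2-SVP in the gas phase. The single point with the dispersion term left off has a reaction energy of -2.2 kcal/mol in electronic energy between the separate, relaxed molecules of the two sides at B3LYP/def2-SVP//B3LYP-D3(BJ)/def2-SVP in the gas phase. The last of the three levels has a reaction energy of -15.5 kcal/mol in electronic energy between the separate, relaxed molecules of the two sides at M06-2X/6-31G(d)//B3LYP-D3(BJ)/def2-SVP in the gas phase.

One thing remains to be pinned down: how far each barrier stands from the geometry's own. What does the dispersion term do? At B3LYP-D3(BJ)/def2-SVP, in electronic energy, the D3(BJ) dispersion term lowers the barrier, counted from the separated molecules, by 6.6 kcal/mol. And what stands between the geometry's own level and the last of the three? Set against B3LYP-D3(BJ)/def2-SVP, M06-2X/6-31G(d)//B3LYP-D3(BJ)/def2-SVP raises the barrier, counted from the separated molecules, by 2.0 kcal/mol; both barriers are in electronic energy in the gas phase.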